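In `[N-:4]=[N+:6]=[O:2].c1cc(C[C:7]#[CH:1])co1>>c1cc(C[c:7]2[o:2][n:6][n:4][cH:1]2)co1`, the alkyne carbon C7 carries a methylene group that ties it to the furan ring, while the terminal carbon C1 carries a hydrogen atom and no other substituent. On the other partner, `[N-:4]=[N+:6]=[O:2]`, O2 and N4 are the two end atoms, N6 stands between them, and the formal charges lie on N6 and N4. As drawn, from left to right, this step is a 1,3-dipolar cycloaddition of nitrous oxide to an alkyne. As drawn, O2-C7 and N4-C1 are the new bonds, the C1-C7 triple bond drops to a double bond, and O2-N6 drops to a single bond. The product holds a five-membered ring made of C7, O2, N6, N4 and C1, with the furan ring attached through the methylene group at C7. At the saddle point the reacting atoms form a ring of five atoms.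

That saddle point and the minima on both sides were optimised at B3LYP-D3(BJ)/def2-SVP, and every further level in this discussion is a single point on those geometries. Three such levels are available for this step. What does each of the three do to the barrier at this one saddle point, and what height does the barrier then have? The discussion passes no judgement between the levels. Unless something else is named, an energy here is an electronic energy at B3LYP-D3(BJ)/def2-SVP in the gas phase and a barrier is counted from the separated molecules.

For the first of the three, set against B3LYP-D3(BJ)/def2-SVP, M06-2X/def2-TZVP//B3LYP-D3(BJ)/def2-SVP raises the barrier, counted from the separated molecules, by 8.6 kcal/mol; both barriers are in electronic energy in the gas phase. For the second, set against B3LYP-D3(BJ)/def2-SVP, ωB97X-D/6-311+G(d,p)//B3LYP-D3(BJ)/def2-SVP raises the barrier, counted from the separated molecules, by 5.6 kcal/mol; both barriers are in electronic energy in the gas phase. The third level pairs the functional of the second with the basis set of the first. With that pairing, set against B3LYP-D3(BJ)/def2-SVP, ωB97X-D/def2-TZVP//B3LYP-D3(BJ)/def2-SVP raises the barrier, counted from the separated molecules, by 8.1 kcal/mol; both barriers are in electronic energy in the gas phase.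

As for the height of the barrier itself, the barrier in electronic energy above the separated molecules in the gas phase, always with the saddle point and the minima on both sides as optimised at B3LYP-D3(BJ)/def2-SVP, comes to 22.1 kcal/mol at B3LYP-D3(BJ)/def2-SVP, 30.7 kcal/mol at M06-2X/def2-TZVP, 27.7 kcal/mol at ωB97X-D/6-311+G(d,p) and 30.2 kcal/mol at ωB97X-D/def2-TZVP.

The two sides of the step can be set against each other at the same four levels. What energy separates the product from the reactants at each of them? The geometry's own level assigns the step a -47.3 kcal/mol reaction energy at B3LYP-D3(BJ)/def2-SVP in the gas phase, in electronic energy, between the separate, relaxed molecules of the two sides. The first single point assigns it a -44.6 kcal/mol reaction energy at M06-2X/def2-TZVP//B3LYP-D3(BJ)/def2-SVP in the gas phase, in electronic energy, between the separate, relaxed molecules of the two sides. The second assigns it a -47.0 kcal/mol reaction energy at ωB97X-D/6-311+G(d,p)//B3LYP-D3(BJ)/def2-SVP in the gas phase, in electronic energy, between the separate, relaxed molecules of the two sides. The third assigns it a -45.3 kcal/mol reaction energy at ωB97X-D/def2-TZVP//B3LYP-D3(BJ)/def2-SVP in the gas phase, in electronic energy, between the separate, relaxed molecules of the two sides.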